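What could a forecaster see of this step? It could see the drawn structures: `Fc1ccc(-c2nn3c([S@@:6]([CH2:8][CH:4]=[CH2:7])=[O:9])cccc3c2-c2ccncn2)cc1>>c1(-c2ccc(F)cc2)nn2c(c1-c1ccncn1)cccc2[S:6][O:9][CH2:7][CH:4]=[CH2:8]`. It could see no computed number. In kind, the step is a [2,3]-sigmatropic shift of an allyl sulfoxide.

What can be read off the drawing? In the reactant, S6 carries O9, the allyl carbon C8 and a carbon of the fused ring system. C8 is joined to C4, and C4 is joined to C7 by a double bond. In the product, S6 is bonded to O9, now by a single bond instead of a double one, and to the same ring carbon, O9 is bonded to C7, and the double bond lies between C4 and C8. So C7-O9 forms and C8-S6 breaks. The drawing leaves three things open: the height of the barrier, and the lengths of these two bonds at the transition state.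

The forecaster reasoned that the allyl group should ease the loosening of the carbon-sulfur bond. It reasoned that the polarised sulfur-oxygen unit should give the oxygen enough nucleophilic character to reach C7. The forecaster thought the fused ring should stabilise the developing divalent sulfur through conjugation and slightly ease the barrier. The forecaster judged that effect slight because the ring was no direct part of the reacting array. It assumed that the distant pyrimidine and fluorophenyl groups would count for even less. The forecaster reasoned that C8-S6 should stretch at the transition state because sulfur is large and carbon-sulfur bonds are long. The forecaster expected the forming C7-O9 bond to stay above its final length there.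

What stands behind the numbers that can test this? Counting starts at the minimum on the reactant side, in gas-phase electronic energy. Both geometries and energies are those of OrbMol v2 (a neural network potential).

How high is the barrier, then? The calculation returns a 23.3 kcal/mol barrier, and the blind forecast of 21.0 kcal/mol for the barrier was 2.3 kcal/mol too low. For the step as a whole there is a reaction energy of 0.1 kcal/mol, from one end of the path to the other. The path was followed from one initial conformer.

How far have the bonds changed at the transition state? The Wiberg bond orders stem from GFN2-xTB. The two drawn changes show a C7-O9 bond order of 0.34 in the transition state beside a C8-S6 bond order of 0.35. The allyl frame has a C4-C8 bond order of 1.50 and a C7-C4 bond order of 1.44. Sulfur and oxygen share an S6-O9 bond order of 1.60.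

Bond orders leave the lengths open. What of the bond that breaks? The reactant has C8-S6 measuring 1.84 Å at the start of the path. The computed saddle point shows C8-S6 measuring 2.41 Å at the saddle point, and the guess of 2.35 Å for C8-S6 lay 0.06 Å too short.

And the bond that forms? The product has C7-O9 of length 1.45 Å at the path's end. The saddle point has a C7-O9 distance of 2.01 Å in the transition structure, and the forecast of 2.10 Å for C7-O9 was 0.09 Å too long. The potential was trained to match ωB97M-V with def2-TZVPD. A shift fitted to DFT on related steps lowered the energy of the saddle point by three tenths of a kcal/mol.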